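`C[B:8](C)[O:7][CH:9]=[CH2:1].C[C@H](Br)[CH:2]=[O:4]`

Start with three bonds, C1-C2, B8-O4 and O7-B8, and find their atoms in the reaction as drawn: `C[B:8](C)[O:7][CH:9]=[CH2:1].C[C@H](Br)[CH:2]=[O:4]>>C[C@H](Br)[C@@H:2]([CH2:1][CH:9]=[O:7])[O:4][B:8](C)C`. As drawn, from left to right, this step is an aldol addition of a boron enolate to an aldehyde over a ring of six in which boron passes from the enolate's oxygen to the aldehyde's.

What do you have on the left? Two molecules. The boron enolate `[CH2:1]=[CH:9][O:7][B:8](C)C` has its carbon-carbon double bond between C1 and C9, with O7 on C9 and B8 on O7, and B8 carries two methyl groups. C1 is the bare methylene end of that double bond. The aldehyde `C[C@H](Br)[CH:2]=[O:4]` has its double bond between C2 and O4, and C2 is attached to a carbon bearing bromine and a methyl group, drawn with a defined configuration.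

And on the right? One molecule, `C[B:8](C)[O:4][C@H:2]([CH2:1][CH:9]=[O:7])[C@H](C)Br`. Which bonds are new there? C1-C2 forms, and this joins the two carbon chains. B8-O4 forms as well, while O7-B8 breaks, and you now find the boron with its two methyl groups on the oxygen of the former aldehyde. What becomes of the remaining bonds in the ring? C1-C9 drops to a single bond, and C1 stands as a methylene group between C2 and C9. C9-O7 rises to a double bond, and these two atoms are the aldehyde group of the product. O4-C2 drops to a single bond. What sits at C2 now? A hydrogen, C1 and O4, and the drawing gives this carbon a defined configuration of its own, right beside the bromine-bearing stereocentre.

The class is one in which two molecules become one; for both reaction energies the reactant side's energy is taken off the product side's: a difference between the separate, relaxed molecules of the two sides; energies, geometries and harmonic frequencies alike come from B3LYP-D3(BJ)/def2-SVP, gas phase; the free energies refer to 298.15 K and to ideal gases at 1 atm each; by the entropy term is meant minus the temperature times the step's change of entropy: plus where entropy falls, minus where it rises. This step's reaction energy: -29.6 kcal/mol in electronic energy, -13.2 kcal/mol in free energy; the correction is +16.4 kcal/mol. One molecule is left where two moved and turned freely, their lost motion now vibration: the entropy term alone comes to +13.8 kcal/mol; the rest of the correction, +2.6 kcal/mol, is zero-point energy and thermal enthalpy. Class aside, over 30,148 computed steps in which two molecules become one, none larger than 28 non-hydrogen atoms, the corrections have their median at +18.1 kcal/mol; +16.0 kcal/mol to +19.8 kcal/mol holds four in five; so the rule by the count of molecules reads, for a step of no known class: its electronic reaction energy plus 18.1 kcal/mol, with 2.1 kcal/mol as the margin. That count is mostly of cycloadditions, though, and a whole class of any kind can lie outside its margin, often at about 15 kcal/mol. Counting this class alone, 70 steps give a median correction of +16.3 kcal/mol, four in five between +15.0 kcal/mol and +16.9 kcal/mol; this step lies inside that range. To estimate the reaction energy in free energy of a further step of this class, add 16.3 kcal/mol to its electronic reaction energy and allow a margin of 1.3 kcal/mol, the greatest distance from the median inside that range; at least four in five of the counted steps lie within it; both margins are on the correction between the two kinds of energy, neither on the level's own error. For this step the count of molecules alone leads to -11.5 kcal/mol, the calculation to -13.2 kcal/mol: a gap of 1.7 kcal/mol, inside the count's margin of 2.1 kcal/mol. By the class's rule the estimate is -29.6 kcal/mol plus 16.3 kcal/mol, or -13.3 kcal/mol: a gap of 0.1 kcal/mol to the computed -13.2 kcal/mol, inside that rule's margin of 1.3 kcal/mol; on this step the class's rule is the closer of the two.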